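The 2-furyl member: `[CH2:8]=[S+:6][O-:7].O=C(c1ccco1)[CH:3]=[CH2:1]>>O=C(c1ccco1)[C@@H:3]1[O:7][S:6][CH2:8][CH2:1]1`. The isopropyl member: `[CH2:8]=[S+:6][O-:7].CC(C)C(=O)[CH:3]=[CH2:1]>>CC(C)C(=O)[C@H:3]1[O:7][S:6][CH2:8][CH2:1]1`. Taken from left to right as drawn, the one reaction is a 1,3-dipolar cycloaddition of a sulfine (a thiocarbonyl oxide) to an alkene and so is the other.

Same in both members: the left-hand side is two separate molecules. One is the sulfine, a three-atom chain with C8 doubly bonded to S6 and S6 singly bonded to O7, with a formal plus charge on S6 and a formal minus charge on O7. The other is a ketone with a vinyl arm: C1 is the methylene end, it shares a double bond with C3, and C3 is bonded to the carbonyl carbon. The right-hand side is one molecule, a five-membered ring running C3, O7, S6, C8, C1 and back to C3, with no formal charges left. New on the right: C8-C1 and O7-C3. Gone on the right: both of those double bonds, as C8-S6 drops to a single bond and C1-C3 drops to a single bond. The one change between the members sits on the carbonyl carbon: a furan ring in the 2-furyl member, bonded through the ring carbon next to the ring oxygen, and an isopropyl group in the isopropyl member, bonded through its central carbon. On both sides the carbonyl carbon is next to C3, and the changed group stands one atom away from C3.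

In the solvent model no structure is relaxed again: reactants and products stand as optimised in the gas phase; the four reaction energies are electronic energies, computed at B3LYP-D3(BJ)/def2-SVP; right-hand side less left-hand side, taken between the separate, relaxed molecules of the two sides: that is either member's reaction energy; lower means further towards the negative; at 1.0 kcal/mol or less apart, two reaction energies are too close to call. In the gas phase the 2-furyl member shows a reaction energy of -45.0 kcal/mol, the isopropyl member one of -47.1 kcal/mol; the isopropyl member's reaction energy is the lower of the two, by 2.1 kcal/mol. In a conductor-like polarizable continuum model of toluene the reaction energy of the 2-furyl member is -43.3 kcal/mol and that of the isopropyl member -45.0 kcal/mol, so that the isopropyl member lies 1.7 kcal/mol lower. Run the isopropyl member's reaction forwards and the 2-furyl member's backwards, on paper: the energy of that exchange is the isopropyl member's reaction energy less the 2-furyl member's. The shifts from the gas phase to the conductor-like model of toluene are +1.7 kcal/mol (the 2-furyl member) and +2.1 kcal/mol (the isopropyl member): the difference goes from -2.1 kcal/mol to -1.7 kcal/mol, a change of 0.4 kcal/mol. In this class, where 480 pairs of 376 reactions are counted, the median sizes are 1.8 kcal/mol for the shift of a reaction energy and 0.3 kcal/mol for the change of a difference; in eight pairs out of ten the change stays at 0.5 kcal/mol or less; a lower member can be named in the gas phase in 374 pairs: in the conductor-like model of toluene the same member is lower in 364, the other in none, and the call is too close in 10; that count includes this pair. On a further pair from this class, the difference in the conductor-like model of toluene can be put equal to the one in the gas phase, a rule that is off by 0.5 kcal/mol or less eight times out of ten; of the 374 ranked pairs the ranking survives in 364; single reaction energies are shifted at least twice as much, 1.8 kcal/mol against 0.3 kcal/mol in the median; the 0.5 kcal/mol reflects how the differences scatter, not how accurate the continuum model is. The rule, applied to this pair, misses by 0.4 kcal/mol, within the 0.5 kcal/mol allowed; the ranking is the same both times: the isopropyl member lies lower in the gas phase and in the conductor-like model of toluene.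

How often such an estimate holds was counted on some computed cases of the class; for further cases it may hold less often.

The def2-SVP basis is too small for the bonds of oxidised sulfur. With the geometries unchanged, a better level, ωB97M-V/def2-TZVP, gives gas-phase reaction energies of -35.4 kcal/mol for the 2-furyl member and -37.4 kcal/mol for the isopropyl member.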